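`COC(=O)c1ccc([SiH2:3][CH2:1][C:5]#[N:4])cc1`

Si3 carries two hydrogens, an aryl ring with an ester group at the para position, and the methylene carbon C1. C1 in turn bears the cyano group, in which C5 is triple-bonded to N4. The reaction as drawn is `COC(=O)c1ccc([SiH2:3][CH2:1][C:5]#[N:4])cc1>>COC(=O)c1ccc([SiH2:3][N:4]=[C:5]=[CH2:1])cc1`. The step drawn here, read from left to right, is a 1,3 shift of silicon from carbon to nitrogen in alpha-silyl nitriles. Si3-N4 forms and Si3-C1 breaks. In the drawing, C1-C5 rises to a double bond, and C5-N4 passes from triple to double.

The forecaster reasoned that silicon would have to reach N4 across the cyano arm. It thought that silicon would accept hypercoordination readily. It thought that pulling the nitrile toward silicon would keep the barrier high. The forecaster judged that the remote ester group would make silicon more electrophilic and would lower the barrier only modestly. The forecaster reasoned that the nitrogen lone pair would begin to coordinate while Si3-C1 was still largely intact. Si3-N4 should therefore change before Si3-C1. The forecaster reasoned that a nitrile would be more stable than a ketenimine, and it expected a mildly uphill step with a central transition state. It concluded that the step would pass through one saddle point in one stage, with no intermediate.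

For the calculation, here the level is B3LYP-D3(BJ)/def2-SVP in the gas phase, energies are told in electronic energy and a barrier is measured from the minimum at the reactant end of the path, save where something else is named. Throughout, the charges are IAO charges and the bond orders are of Wiberg's kind, in the IAO basis. Si3-N4 and Si3-C1 are the bonds to look at: at 1% of the stretch of the path in which the bonds change, the electronic energy at B3LYP-D3(BJ)/def2-SVP in the gas phase is 20.7 kcal/mol above the minimum at the reactant end of the path, with Si3-N4 at 2.86 Å (bond order 0.04), Si3-C1 at 1.95 Å (0.76).

Where does the transition state lie? 38% of the stretch of the path in which the bonds change lies before the transition state. How do Si3-N4 and Si3-C1 stand at the top of the climb? At 38% of the stretch of the path in which the bonds change, the electronic energy at B3LYP-D3(BJ)/def2-SVP in the gas phase is 53.6 kcal/mol above the minimum at the reactant end of the path, with Si3-N4 at 2.24 Å (bond order 0.24), Si3-C1 at 2.39 Å (0.26).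

How high is the climb? The calculation gives a 50.6 kcal/mol barrier in electronic energy above the minimum at the reactant end of the path at ωB97M-V/def2-TZVP//B3LYP-D3(BJ)/def2-SVP in the gas phase. The path itself has a 53.6 kcal/mol barrier in electronic energy above the minimum at the reactant end of the path at B3LYP-D3(BJ)/def2-SVP in the gas phase. The blind forecast of 37.0 kcal/mol for the barrier in electronic energy above the minimum at the reactant end of the path at B3LYP-D3(BJ)/def2-SVP in the gas phase proved 16.6 kcal/mol too low. On the character of the saddle point, the blind forecast that the transition state would be central holds: at the transition state the two forming and breaking bonds stand, on average, at 49% of their change in bond order; under 40% counts as early and over 60% as late, so it is central; the per cent of the stretch measures something else, the place on the way.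

In which sequence do Si3-N4 and Si3-C1 change? The blind forecast that Si3-N4 would change before Si3-C1 along the path has the numbers leaning against it: they put Si3-C1 ahead, though not by enough on every measure for a firm call. Si3-C1 is half changed at 29% of the stretch of the path in which the bonds change. Si3-N4 is half changed at 49% of that stretch. The blind forecast that the path would run in one stage holds: along the path the bonds change in one stage.

Towards the close of the stretch, attention returns to Si3-N4 and Si3-C1: at 99% of the stretch of the path in which the bonds change, the electronic energy at B3LYP-D3(BJ)/def2-SVP in the gas phase is 14.8 kcal/mol above the minimum at the reactant end of the path, with Si3-N4 at 1.80 Å (bond order 0.75), Si3-C1 at 3.44 Å (0.04). From the point at 99% of that stretch the energy has 7.0 kcal/mol yet to fall to the minimum at the product end of the path. The whole step carries a 7.8 kcal/mol reaction energy in electronic energy between the minima at the two ends of the path at B3LYP-D3(BJ)/def2-SVP in the gas phase.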